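The forecaster thought first of a ring closure in which both new bonds are made in a single pass. As drawn, `[CH:7]#[N+:5][NH-:8]` has a carbon end, C7, and a nitrogen end, N8, with N5 between them, and `[CH2:6]=[CH:4]C1CC1` offers a double bond between C4, which carries the cyclopropyl group, and the open methylene end C6. The two new bonds are C7-C6 and N8-C4, and they close a five-membered ring in `C1=NN[C@@H](C2CC2)C1`.

The forecaster reasoned that the carbon end of the three-atom unit would interact more strongly with the alkene than the nitrogen end. It reasoned that C6 should be the easier carbon to reach. The cyclopropyl group on C4 was expected to get in the way of N8, and the forecaster thought that it would also steady any positive character growing on C4. From this the forecaster inferred that the carbon-carbon contact should be the tighter of the two and that the carbon-nitrogen contact should still be long. The forecaster argued that trading two pi bonds for two sigma bonds and a ring should release plenty of energy, so that the saddle point should come early. For the barrier, the forecaster assumed that the electronic climb would be small and that bringing two molecules together would cost entropy. The forecaster judged that the cyclopropyl group should help and hamper in roughly equal measure, so that the estimate should stay near that for a plain terminal alkene.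

Now to the calculation, and a word on names to begin with: partner A is `[CH:7]#[N+:5][NH-:8]`, which bears N5, C7 and N8, and partner B is `[CH2:6]=[CH:4]C1CC1`, which bears C4 and C6. The reacting atoms form a ring of five atoms at the saddle point, and along the path the bonds change in one stage. The optimised saddle point has C7-C6 at 2.27 Å at the transition state. On this carbon-carbon distance, the forecast of 2.20 Å for C7-C6 is 0.07 Å shorter than the calculated value and counts as a hit. The other contact is N8-C4 at 2.49 Å. The forecast of 2.50 Å for N8-C4 is 0.01 Å longer than the calculated value and counts as a hit. For scale, the finished ring shows C7-C6 at 1.51 Å at the product end of the path and N8-C4 at 1.48 Å.

How far have the bonds come at that point? A note on the measure: by bond order is meant the Wiberg bond order in the IAO basis, at B3LYP-D3(BJ)/def2-SVP. By that count, C7-C6 has made 28% of its change in bond order at the transition state, and N8-C4 has made 20% of its change in bond order. The old multiple bonds can be read the same way, with a C6-C4 bond order of 1.66 and a C7-N5 bond order of 2.11. As to where the saddle point sits on the path, the blind forecast that the transition state would be early holds: this is an early transition state.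

That leaves the energies, and here unless something else is named, an energy here is a free energy (low modes after Grimme, 1 M) at ωB97M-V/def2-TZVP on geometries from B3LYP-D3(BJ)/def2-SVP in the gas phase, and a barrier is counted from the separated molecules. Bending the two molecules into shape takes 11.4 kcal/mol of electronic energy to distort partner A into its transition-state shape at B3LYP-D3(BJ)/def2-SVP in the gas phase. The alkene side needs 3.4 kcal/mol of electronic energy to distort partner B into its transition-state shape at B3LYP-D3(BJ)/def2-SVP in the gas phase. Against these stands an electronic interaction energy of -10.1 kcal/mol between the two distorted partners at the transition state at B3LYP-D3(BJ)/def2-SVP in the gas phase. The ring closure comes with a reaction energy in free energy (low modes after Grimme, 1 M) between the separate, relaxed molecules of the two sides at ωB97M-V/def2-TZVP//B3LYP-D3(BJ)/def2-SVP in the gas phase that comes to -51.6 kcal/mol. The computed climb is a barrier in free energy (low modes after Grimme, 1 M) above the separated molecules at ωB97M-V/def2-TZVP//B3LYP-D3(BJ)/def2-SVP in the gas phase that comes to 19.2 kcal/mol. Set against that figure, the blind forecast of 22.0 kcal/mol for the barrier in free energy (low modes after Grimme, 1 M) above the separated molecules at ωB97M-V/def2-TZVP//B3LYP-D3(BJ)/def2-SVP in the gas phase lies 2.8 kcal/mol over the calculated value.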